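I take the reaction as drawn: `[C-:1]#[O+:8].C[N:7](O)[C:4](=O)O>>C[N:7](O)[C:1](=[O:8])[C:4](=O)O`. To the forecaster this looked like an insertion into a nitrogen-carbon bond. Partner A is `[C-:1]#[O+:8]`, which bears C1 and O8, and partner B is `C[N:7](O)[C:4](=O)O`, which bears C4 and N7.

I read the drawing before anything else. C1 and O8 are the two atoms of partner A. On partner B, C4 carries a carbonyl oxygen and a hydroxyl group. N7 carries a methyl group and a hydroxyl group, and it is joined to C4. Two bonds form, C1-C4 and N7-C1, and one breaks, N7-C4. In the product, C1 sits between N7 and C4 and keeps O8. That much I commit to from the structures alone.

Now the forecaster's line of thought. The forecaster pictured partner A acting like a carbene. It reasoned that the lone pair on C1 would push into the electrophilic carbon C4. It reasoned too that the empty orbital on C1 would accept the nitrogen lone pair of N7. The forecaster judged such an insertion demanding without a metal. It argued that three centres would have to rearrange at once. It expected a strong nitrogen-carbonyl bond to have to break, and it mistakenly expected partner A to bend away from linearity, though a diatomic molecule has no angle to bend. C1 should pass through a three-membered arrangement with N7 and C4. The forecaster inferred a figure for the barrier from these costs. The forecaster pictured the new C1-C4 bond as well on its way at the transition state. It expected N7-C4 to be stretched from its normal length and N7-C1 to be partly formed. The forecaster concluded that the transition state would be central because the breaking bond would be lengthened and both new bonds partly made.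

Now the calculation. I look at the motion over the top, which carries a single imaginary frequency of 352i cm-1. Of the stretching of the three forming and breaking bonds in the imaginary mode, N7-C1 makes up 60%.

I begin with the new carbon-carbon bond. The optimised structure has C1-C4 measuring 1.58 Å at the transition state. The forecast of 1.98 Å for C1-C4 was 0.40 Å too long. For scale I take C1-C4 measuring 1.54 Å at the product end of the path.

Then the bond that must go. Here I read N7-C4 measuring 1.36 Å at the reactant end of the path and N7-C4 measuring 1.60 Å at the transition state. The forecast of 1.85 Å for N7-C4 was 0.25 Å too long.

The third bond runs from the nitrogen to the incoming carbon. I find N7-C1 measuring 1.83 Å and N7-C1 measuring 1.36 Å at the product end of the path.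

Lengths are one measure, and I want a second. I fix the convention for it: the bond orders are of Wiberg's kind, in the IAO basis and the charges are IAO charges, at B3LYP-D3(BJ)/def2-SVP. The structure shows C1-C4 with a bond order of 0.77 at the transition state, N7-C1 with a bond order of 0.50 and N7-C4 with a bond order of 0.69. C1-C4 has made 85% of its change in bond order. N7-C1 has made 40% of its change in bond order, and N7-C4 has made 43% of its change in bond order. At the transition state, N7-C1 is less advanced than C1-C4, and at the transition state, N7-C4 is less advanced than C1-C4. The three forming and breaking bonds have made 56% of their change in bond order on average at the transition state. The blind forecast that the transition state would be central holds: this is a central transition state.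

I move on to charge. On C1 I read a charge of 0.16 e on C1 at the reactant end of the path and a charge of 0.37 e on C1 at the transition state. On C4 the pair is a charge of 0.55 e on C4 at the reactant end of the path and a charge of 0.50 e on C4 at the transition state. Partner A has given up 0.15 e of charge at the transition state, and partner B has taken up 0.15 e of charge at the transition state.

The frontier orbitals come next. Partner A has the HOMO of partner A at -10.3 eV at B3LYP-D3(BJ)/def2-SVP and the LUMO of partner A at -0.8 eV at B3LYP-D3(BJ)/def2-SVP. Partner B has the HOMO of partner B at -6.3 eV at B3LYP-D3(BJ)/def2-SVP and the LUMO of partner B at 1.0 eV at B3LYP-D3(BJ)/def2-SVP. The gap from the HOMO of partner B to the LUMO of partner A at B3LYP-D3(BJ)/def2-SVP, 5.5 eV, is smaller than the gap from the HOMO of partner A to the LUMO of partner B at B3LYP-D3(BJ)/def2-SVP, 11.3 eV.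

Now I need energies, so I fix what they mean. The level is ωB97M-V/def2-TZVP//B3LYP-D3(BJ)/def2-SVP in the gas phase and the energies are given in electronic energy, unless something else is named; a barrier is counted from the complex of the two partners. Getting the two molecules into shape has a price, and I take them one at a time. The calculation needs 0.9 kcal/mol of electronic energy to distort partner A into its transition-state shape at B3LYP-D3(BJ)/def2-SVP in the gas phase. It needs 39.9 kcal/mol of electronic energy to distort partner B into its transition-state shape at B3LYP-D3(BJ)/def2-SVP in the gas phase. Next to these I set an electronic interaction energy of 10.6 kcal/mol between the two distorted partners at the transition state at B3LYP-D3(BJ)/def2-SVP in the gas phase.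

For the whole step I note a reaction energy in electronic energy between the minima at the two ends of the path at ωB97M-V/def2-TZVP//B3LYP-D3(BJ)/def2-SVP in the gas phase that comes to 0.8 kcal/mol.

That leaves the height of the climb. On the geometries optimised at B3LYP-D3(BJ)/def2-SVP, the saddle point's and those of the minima on both sides, the barrier in electronic energy above the complex of the two partners in the gas phase comes to 55.5 kcal/mol at B3LYP-D3(BJ)/def2-SVP, 61.9 kcal/mol at M06-2X/def2-TZVP and 61.4 kcal/mol at ωB97M-V/def2-TZVP. The blind forecast of 48.0 kcal/mol for the barrier in electronic energy above the complex of the two partners at ωB97M-V/def2-TZVP//B3LYP-D3(BJ)/def2-SVP in the gas phase was 13.4 kcal/mol too low.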